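What changes, bond by bond, when this molecule comes apart? Let us start with what sits around the reacting atoms of the reactant, `CS[C:1](=[S:4])[O:3][C@@H:6](C(N)=O)[CH3:5]`. C6 bears an amide group and a hydrogen, and it is joined to O3. Next to it stands C5, a methyl carbon that holds H5. O3 links C6 to C1, and C1 carries a methylsulfanyl group and a double bond to S4. The reactant is a xanthate ester. The right side holds two molecules, `CS[C:1]([SH:4])=[O:3]` and `NC(=O)[CH:6]=[CH2:5]`. The step drawn here, read from left to right, is a Chugaev elimination. In the sulfur-containing product, C1 is a carbonyl carbon bearing the methylsulfanyl group and a thiol group, whose sulfur is S4. The other product is acrylamide, with the amide group on C6 and a methylene end at C5. Across the step, H5-S4 forms as the one new bond, while H5-C5 breaks and C6-O3 breaks. H5 passes from C5 to S4. C5-C6 rises to a double bond, O3-C1 rises to a double bond, and C1-S4 drops to a single bond. At the transition state, H5, C5, C6, O3, C1 and S4 form a ring of six atoms. A reaction energy is the difference between the separate, relaxed molecules of the two sides; the two levels differ in how the energy is computed, not in the structures: the geometries are those of B3LYP-D3(BJ)/def2-SVP; the energies are electronic, in the gas phase. The reaction energy of this step is 14.7 kcal/mol at M06-2X/def2-TZVP, 13.8 kcal/mol at ωB97M-V/def2-TZVP, a shift of -0.9 kcal/mol. In this class, with 148 steps counted, shifts run from -1.5 kcal/mol to -0.3 kcal/mol in eight cases of ten, with a median of -0.8 kcal/mol; among those counted, this step lies inside that span. On a further step of the class, take 0.8 kcal/mol off the value at M06-2X/def2-TZVP, and the result estimates that step's reaction energy at ωB97M-V/def2-TZVP, give or take 0.7 kcal/mol, as far as that span reaches from the median; what the margin covers is the shift's spread among the counted steps, not the error of either level. On this step: 14.7 kcal/mol less 0.8 kcal/mol gives 13.9 kcal/mol; the value computed at ωB97M-V/def2-TZVP is 13.8 kcal/mol, 0.1 kcal/mol away, inside the margin.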